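Which bonds have to be broken and made in `COC(=O)[C@H:5]1[CH2:3][C:8](=O)[N:6]1C>>COC(=O)[CH:5]=[CH2:3].C[N:6]=[C:8]=O`, and what does each side of the step hold?

The step drawn here, read from left to right, is a [2+2] cycloreversion of a beta-lactam to an alkene and an isocyanate.

Two bonds break, C3-C8 and C5-N6. C3-C8 joins the methylene carbon of the ring to its carbonyl carbon, and C5-N6 joins the ring nitrogen to the ring carbon that bears the ester group. The left side holds one molecule, the beta-lactam `COC(=O)[C@H:5]1[CH2:3][C:8](=O)[N:6]1C`, whose four-membered ring is built from C3, C5, N6 and C8. The right side holds two molecules, the alkene `[CH2:3]=[CH:5]C(=O)OC` and the isocyanate `C[N:6]=[C:8]=O`. C3 and C5 end up in the alkene, where C3-C5 rises to a double bond. N6 and C8 end up in the isocyanate, where N6-C8 rises to a double bond. C5 carries a methyl ester group, attached through the ester's carbonyl carbon, and one hydrogen. As drawn, C5 is a stereocentre in the beta-lactam, and that stereocentre is gone in the alkene, where C5 is the carbon next to the ester group and C3 is the methylene end. The carbonyl oxygen on C8 becomes the terminal oxygen of the isocyanate. The methyl group on N6 ends up as the methyl group of the isocyanate.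

Everything here is at B3LYP-D3(BJ)/def2-SVP in the gas phase, the geometries and harmonic frequencies too; for both reaction energies the reactant side's energy is taken off the product side's: a difference between the separate, relaxed molecules of the two sides; throughout this class one molecule becomes two; each species counts as an ideal gas at 1 atm, 298.15 K.

This step's reaction energy: 16.9 kcal/mol in electronic energy, 0.5 kcal/mol in free energy; the correction is -16.4 kcal/mol.

-13.8 kcal/mol is the entropy term by itself: splitting one molecule into two trades vibration for translation and rotation; the rest of the correction, -2.6 kcal/mol, is zero-point energy and thermal enthalpy.

Class aside, over 8,144 computed steps in which one molecule becomes two, none larger than 24 non-hydrogen atoms, the median of the corrections is -15.1 kcal/mol and four in five fall between -17.1 kcal/mol and -13.3 kcal/mol; where no class is known, take 15.1 kcal/mol off the electronic reaction energy and keep a margin of 2.0 kcal/mol. That margin comes from the steps counted, most of which lose a small molecule, and does not hold for every class: many steps that split a molecule take off about 18 kcal/mol.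

The 46 steps counted for this class have their median correction at -16.8 kcal/mol, and four in five of the corrections lie between -17.9 kcal/mol and -16.2 kcal/mol; this step's own correction lies inside that range.

Knowing the class sharpens the estimate: take 16.8 kcal/mol off the electronic reaction energy of a further step to reach the one in free energy, margin 1.1 kcal/mol (how far that range reaches from its median); the margins told here describe the correction's spread, not the reaction energy's accuracy.

The coarser rule, worked on this step, gives 1.8 kcal/mol where the calculation has 0.5 kcal/mol: 1.3 kcal/mol apart, inside the coarser rule's margin of 2.0 kcal/mol.

The class's rule on this step: 16.9 kcal/mol less 16.8 kcal/mol gives 0.1 kcal/mol, 0.4 kcal/mol from the computed 0.5 kcal/mol, inside the class's margin of 1.1 kcal/mol; on this step the class's rule is the closer of the two.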